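In `COC[c:4]1nc[cH:7][n:5][n:6]1.Fc1ccc([C:3]#[CH:1])cc1>>COC[c:4]1nc[cH:7][cH:1][c:3]1-c1ccc(F)cc1.[N:5]#[N:6]` the job is to make C4-C3 and C7-C1 and to break C4-N6 and N5-C7. As drawn, from left to right, this step is a Diels-Alder reaction of a triazine or pyridazine with an alkyne in which dinitrogen leaves in the same kinetic step. From the saddle point the path followed at this level leads down to the aromatic ring and dinitrogen and passes the bicyclic adduct's geometry without stopping at a minimum. On the left stand two molecules. `COC[c:4]1nc[cH:7][n:5][n:6]1` is a six-membered triazine ring with three nitrogens, of which N5 and N6 are neighbours. C4 and C7 stand opposite each other across that ring, C4 carrying a methoxymethyl group and C7 a hydrogen. The partner, `[CH:1]#[C:3]c1ccc(F)cc1`, is a terminal alkyne: C1 carries a hydrogen, and C3 carries a para-fluorophenyl ring with the fluorine opposite the alkyne. C3-C1 is a triple bond in this molecule and a ring bond in the product as drawn. The drawing joins the substituted alkyne carbon C3 to the substituted ring carbon C4, and the alkyne carbon C1 to C7, so each new bond links two carbons of the same kind. On the right stand two molecules as well. `COC[c:4]1nc[cH:7][cH:1][c:3]1-c1ccc(F)cc1` is a pyridine, a six-membered ring with one nitrogen, in which the two alkyne carbons have taken the place of N5 and N6. The methoxymethyl group on C4 and the fluorophenyl ring on C3 now stand on neighbouring ring carbons, and the hydrogens on C7 and C1 do too. `[N:5]#[N:6]` is dinitrogen, N5 and N6 joined by a triple bond and free of the ring. The level is B3LYP-D3(BJ)/def2-SVP in the gas phase, for geometries and harmonic frequencies too; in this class two molecules become two others; both reaction energies are taken between the separate, relaxed molecules of the two sides, the reactant side's energy being taken off the product side's; each species counts as an ideal gas at 1 atm, 298.15 K. This step's reaction energy is -99.0 kcal/mol in electronic energy and -94.3 kcal/mol in free energy: a correction of +4.7 kcal/mol. Of this correction +1.7 kcal/mol is zero-point energy and thermal enthalpy and +3.0 kcal/mol the entropy term. Across all classes, over 2,071 computed steps in which two molecules become two others (none larger than 23 non-hydrogen atoms), the corrections centre on a median of +1.9 kcal/mol, with four in five between +0.1 kcal/mol and +3.7 kcal/mol; for a similar step of a class not counted here: add 1.9 kcal/mol to its electronic reaction energy; margin 1.8 kcal/mol. A step run backwards has the opposite correction, though, so that estimate holds only for steps like those counted. Narrowed to this class (156 counted steps) the median correction is +3.9 kcal/mol and four in five fall between +2.1 kcal/mol and +4.9 kcal/mol; this step lies inside that range. For a further step of the class: add 3.9 kcal/mol to its electronic reaction energy to obtain the one in free energy; margin 1.8 kcal/mol (how far that range reaches from its median); a margin here is on the correction alone, not on the reaction energy's own accuracy. On this step, by the count of molecules alone, -99.0 kcal/mol plus 1.9 kcal/mol gives -97.1 kcal/mol, 2.8 kcal/mol from the computed -94.3 kcal/mol: outside the count's margin of 1.8 kcal/mol. The class's rule yields -99.0 kcal/mol plus 3.9 kcal/mol, that is -95.1 kcal/mol, and leaves 0.8 kcal/mol to the computed -94.3 kcal/mol: inside the class's margin of 1.8 kcal/mol; on this step the class's rule is the closer of the two.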